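`CC(=O)[N-:9]/[N+:1](C)=[N:6]/C.CCOC(=O)[C:8]#[CH:3]`

You have two new bonds to make here, N6-C3 and N9-C8, and two bonds to take down in order, N6-N1 and C3-C8, in this reaction: `CC(=O)[N-:9]/[N+:1](C)=[N:6]/C.CCOC(=O)[C:8]#[CH:3]>>CCOC(=O)[C:8]1=[CH:3][N:6](C)[N:1](C)[N:9]1C(C)=O`. As drawn, from left to right, this step is a 1,3-dipolar cycloaddition of an azimine to an alkyne.

Let us take the partners one at a time. What is `C/[N:6]=[N+:1](\C)[N-:9]C(C)=O`? It is the azimine, a chain of three nitrogens, N9, N1 and N6. The middle atom, N1, carries the formal positive charge and a methyl group. N9, at one end of the chain, carries the formal negative charge and an acetyl group. N6, at the other end, carries a methyl group of its own and is joined to N1 by a double bond.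

And `[CH:3]#[C:8]C(=O)OCC`? That is the alkyne, with a triple bond between C8 and C3. C8 bears an ethyl ester group. C3 bears a single hydrogen, and that makes it the open end of the alkyne.

Which end of the azimine meets which end of the alkyne? As drawn, N6 takes C3 and N9 takes C8. Look at what that brings side by side. The new bond N6-C3 joins the nitrogen with the methyl group to the carbon with the hydrogen. The new bond N9-C8 joins the nitrogen with the acetyl group to the carbon with the ester group. The acetyl group and the ester group thus come to stand on neighbouring atoms.

What becomes of the multiple bonds you started with? N6-N1 drops to a single bond. C3-C8 drops to a double bond, and it is the one multiple bond inside the new ring.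

Now look at the product, `CCOC(=O)[C:8]1=[CH:3][N:6](C)[N:1](C)[N:9]1C(C)=O`. It has a five-membered ring. Walk round it and you meet C8, C3, N6, N1 and N9, and then C8 again: three nitrogens in a row and two carbons. Every reacting atom keeps the group it came with, a methyl group on N1 and on N6, the acetyl group on N9, the ester group on C8 and the hydrogen on C3. The formal charges on N9 and N1 are gone, and the product as drawn carries none.

A bond's progress is the share made of its change in Wiberg bond order from end to end of the path; the energies, electronic, in the gas phase, at B3LYP-D3(BJ)/def2-SVP, count from the complex of the two partners. 14.3 kcal/mol is the barrier, -56.9 kcal/mol the reaction energy. At the saddle point N6-C3 measures 1.95 Å (bond order 0.42) and N9-C8 measures 2.46 Å (bond order 0.19). There the two forming bonds have come 27% of their way on the mean; in its class, 158 steps computed alike, the median is 30% and eight of ten lie between 28% and 32%: this step lies at the lower edge of that span, within a point of its end. Up to a reaction energy of -51.5 kcal/mol, their median, these steps make up the more downhill half, with saddle points at a median of 29%; the other half at 30%: within a point of each other: in this class the two halves do not part; this step is of the more downhill half. Its class beside two others computed alike, in the order of their median reaction energies; each gives that median and the median of how far the bonds have come at the saddle points: this step's class, 158 steps: -51.5 kcal/mol, 30%; a 1,3-dipolar cycloaddition of an azimine to an alkene, 45 steps: -26.9 kcal/mol, 39%; a retro-hetero-Diels-Alder loss of carbon dioxide from a 3,6-dihydro-2-pyranone to a diene, 409 steps: -0.4 kcal/mol, 53%. Within 2 points of the median of this step's class: there lie eight of ten or more of its steps, and so much a next step of the class has to allow for.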